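`C/[N:7]=[N+:1](\C)[N-:5]C.FC[C:6]#[CH:8]>>C[N:7]1[N:1](C)[N:5](C)[C:6](CF)=[CH:8]1`

`CC(=O)[N-:5]/[N+:1](C)=[N:7]/C.FC[C:6]#[CH:8]>>CC(=O)[N:5]1[N:1](C)[N:7](C)[CH:8]=[C:6]1CF`

Each of the two reactions drawn here, read from left to right, is a 1,3-dipolar cycloaddition of an azimine to an alkyne.

The methyl member and the acetyl member share one alkyne partner, a terminal alkyne in which C8 carries hydrogen and C6 carries a fluoromethyl group. They also share the frame of the azimine, a chain of three nitrogen atoms in the order N7, N1, N5, with one methyl group on N7 and one on the central N1. As drawn, N7 and N1 are joined by a double bond, N1 bears a formal positive charge and N5 a formal negative charge. Two bonds form in each reaction: N7-C8 and N5-C6. No bond breaks outright as drawn. N7-N1 drops to a single bond, and C8-C6, a triple bond in the alkyne, is a double bond in the product. The one group that is changed stands on N5, an atom that gains a bond: a methyl group in the methyl member, and an acetyl group, attached through its carbonyl carbon, in the acetyl member. Each product is a neutral ring of five atoms, three nitrogens and two carbons, in the order N7, N1, N5, C6, C8. In it, the fluoromethyl group on C6 stands next to the changed group on N5, and C8 keeps its hydrogen.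

Both levels are asked on one set of geometries, optimised at B3LYP-D3(BJ)/def2-SVP; both members' barriers are counted from the separated molecules; a gap is called only where it is larger than 1.0 kcal/mol; the numbers compared are electronic energies in the gas phase. At M06-2X/def2-TZVP the calculation gives 23.8 kcal/mol for the methyl member and 8.9 kcal/mol for the acetyl member: the acetyl member has the lower one, by 14.9 kcal/mol. The methyl member comes to a barrier of 23.9 kcal/mol at ωB97M-V/def2-TZVP, the acetyl member to one of 7.7 kcal/mol; the gap is 16.2 kcal/mol, and the lower barrier is the acetyl member's. Going from M06-2X/def2-TZVP to ωB97M-V/def2-TZVP, the barrier of the methyl member moves by +0.1 kcal/mol, that of the acetyl member by -1.2 kcal/mol; the gap, the acetyl member's barrier less the methyl member's, goes from -14.9 kcal/mol to -16.2 kcal/mol: a move of 1.3 kcal/mol. With 570 pairs of 377 reactions of this class counted, a barrier's move has a median size of 1.0 kcal/mol, a gap's move one of 0.4 kcal/mol, and eight of ten gaps move by no more than 0.8 kcal/mol; 402 of the pairs have a gap that is called at M06-2X/def2-TZVP: at ωB97M-V/def2-TZVP the order is kept in 358 of these, turned round in none and too close to call in 44; this pair is among those counted. For a further pair of this class, what the gap is at M06-2X/def2-TZVP serves as the estimate at ωB97M-V/def2-TZVP, and 0.8 kcal/mol is what eight of ten keep within; the barriers themselves move at least twice as far: 1.0 kcal/mol in the median against 0.4 kcal/mol; these numbers are on the change of level alone, not on how true either level is. For this pair the gap's move is 1.3 kcal/mol: beyond the 0.8 kcal/mol of eight in ten; the pair's order holds: the acetyl member has the lower barrier at M06-2X/def2-TZVP and at ωB97M-V/def2-TZVP.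

How often such an estimate holds was counted on some computed cases of the class; for further cases it may hold less often.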